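`C/[N:2]=[N+:4](\C)[N-:3]C(=O)C(F)(F)F.Cl[C:5]#[CH:9]>>C[N:2]1[N:4](C)[N:3](C(=O)C(F)(F)F)[CH:9]=[C:5]1Cl`

`C/[N:2]=[N+:4](\C)[N-:3]c1ccc(F)cc1.Cl[C:5]#[CH:9]>>C[N:2]1[N:4](C)[N:3](c2ccc(F)cc2)[CH:9]=[C:5]1Cl`

Each of the two reactions drawn here, read from left to right, is a 1,3-dipolar cycloaddition of an azimine to an alkyne.

The two drawings differ at a single position, the group on N3: a trifluoroacetyl group in the trifluoroacetyl member and a 4-fluorophenyl group in the 4-fluorophenyl member. In the trifluoroacetyl member, N3 is bonded to the carbonyl carbon of the group, and that carbon carries the trifluoromethyl group. In the 4-fluorophenyl member, N3 is bonded to a ring carbon of the benzene ring, and the fluorine stands on the ring carbon opposite. The rest of each azimine is identical. It is a chain of three nitrogens, N2, N4 and N3. N2 carries a methyl group and is joined to N4 by a double bond. The central N4 carries the second methyl group and the formal positive charge, and N3 carries the formal negative charge. The partner in both reactions is chloroacetylene, with chlorine on C5 and hydrogen on C9.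

In each reaction two bonds form: N2-C5 and N3-C9. The varied group therefore stands directly on an atom that acquires a new bond. N2-N4 drops to a single bond, and C5-C9, a triple bond in the alkyne, is a double bond in the product. Each product is a neutral five-membered ring of three nitrogens and two carbons, with methyl groups on two adjacent nitrogens and chlorine on C5.

The two barriers have the same kind of zero: the separated molecules; all barriers here are electronic energies in the gas phase; the energies at both levels rest on the geometries optimised at B3LYP-D3(BJ)/def2-SVP; no lower barrier is named where the two lie within 1.0 kcal/mol.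

The trifluoroacetyl member's barrier stands at 14.7 kcal/mol and the 4-fluorophenyl member's at 20.8 kcal/mol at B3LYP/def2-SVP: the trifluoroacetyl member has the lower barrier, by 6.1 kcal/mol.

For the trifluoroacetyl member the barrier at B3LYP-D3(BJ)/def2-SVP is 6.3 kcal/mol, for the 4-fluorophenyl member it is 11.8 kcal/mol; the gap is 5.5 kcal/mol, and the lower barrier is the trifluoroacetyl member's.

Going from B3LYP/def2-SVP to B3LYP-D3(BJ)/def2-SVP, the barrier of the trifluoroacetyl member moves by -8.4 kcal/mol, that of the 4-fluorophenyl member by -9.0 kcal/mol; taken as the 4-fluorophenyl member's barrier less the trifluoroacetyl member's, the gap is +6.1 kcal/mol at B3LYP/def2-SVP and +5.5 kcal/mol at B3LYP-D3(BJ)/def2-SVP, a move of 0.6 kcal/mol.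

With 354 pairs of 297 reactions of this class counted, barriers move by 8.6 kcal/mol in the median, gaps by 0.4 kcal/mol, each taken without its sign; in eight of ten pairs the gap moves by 0.8 kcal/mol at most; of the 214 pairs whose gap is called at B3LYP/def2-SVP, the order at B3LYP-D3(BJ)/def2-SVP is the same in 196, the reverse in 2 and too close to call in 16; this pair is one of those counted.

With a further pair of the class in view, carry the gap over from B3LYP/def2-SVP to B3LYP-D3(BJ)/def2-SVP unchanged and allow 0.8 kcal/mol, which covers eight cases of ten; a barrier by itself moves by 8.6 kcal/mol in the median, at least twice as far as a gap (0.4 kcal/mol); these numbers leave aside how near either level comes to the truth.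

With 0.6 kcal/mol, the move of this pair's gap lies within the allowance of 0.8 kcal/mol; and the order stands: the lower barrier is the trifluoroacetyl member's at B3LYP/def2-SVP and at B3LYP-D3(BJ)/def2-SVP.

How often such an estimate holds was counted on some computed cases of the class; for further cases it may hold less often.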